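Question: how high is the barrier of the step below, and which different numbers can one and the same saddle point carry?

On the left of `CC[C:6](=[O:3])[C@@:8]([O-:9])([CH2:7]c1ccccc1)[O:1]C>>CC[C@@:6]([O-:3])([C:8](=[O:9])[O:1]C)[CH2:7]c1ccccc1`, C8 carries the anionic oxygen O9, the methoxy oxygen O1 and the benzyl group through its methylene carbon C7. Its neighbour C6 carries the ethyl group and the carbonyl oxygen O3. C6 and C8 stay joined on both sides, so C7 moves between two neighbouring atoms. The new bond C7-C6 forms and C8-C7 breaks. C6-O3 drops to a single bond, and O9-C8 rises to a double bond. The formal negative charge stands on O9 on the left and on O3 on the right. As drawn, C6 goes from three neighbours to four, and C8 goes from four neighbours to three. The ethyl group and the benzene ring appear unchanged on both sides.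

The step drawn here, read from left to right, is a 1,2-shift of a carbon group in the alkoxide adduct of an aliphatic 1,2-diketone, the migration step of the benzilic ester rearrangement.

Three questions are open. From which point is the barrier counted? What happens to the number when the level of theory changes while the geometries stay as they are? And what does the surrounding medium contribute?

An energy needs a convention, and here it is this: what follows is electronic energy at ωB97M-V/def2-TZVP on geometries from B3LYP-D3(BJ)/ma-def2-SVP (with p functions on hydrogen) in a conductor-like polarizable continuum model of water, with each barrier counted from the reactant at its lowest located minimum, wherever nothing else is named; the geometries were optimised in that medium too. On that footing the step has a barrier of 19.9 kcal/mol in electronic energy above the reactant at its lowest located minimum at ωB97M-V/def2-TZVP//B3LYP-D3(BJ)/ma-def2-SVP (with p functions on hydrogen) in a conductor-like polarizable continuum model of water.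

Now the starting point. The path itself begins at a minimum of its own at the reactant end, and that minimum offers a second zero for the count. Measured from there, the saddle point has a barrier of 16.6 kcal/mol in electronic energy above the minimum at the reactant end of the path at ωB97M-V/def2-TZVP//B3LYP-D3(BJ)/ma-def2-SVP (with p functions on hydrogen) in a conductor-like polarizable continuum model of water.

Next comes the level of theory, with four levels on one set of structures: the barrier in electronic energy above the reactant at its lowest located minimum in a conductor-like polarizable continuum model of water, always with the saddle point and the minima on both sides as optimised at B3LYP-D3(BJ)/ma-def2-SVP (with p functions on hydrogen), comes to 14.6 kcal/mol at B3LYP-D3(BJ)/ma-def2-SVP (with p functions on hydrogen), 12.8 kcal/mol at B3LYP-D3(BJ)/def2-TZVP, 18.1 kcal/mol at M06-2X/def2-TZVP and 19.9 kcal/mol at ωB97M-V/def2-TZVP.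

The medium comes last, in three settings. Going from the gas phase to a conductor-like polarizable continuum model of dichloromethane at B3LYP-D3(BJ)/ma-def2-SVP (with p functions on hydrogen), both on the geometries optimised in a conductor-like polarizable continuum model of water, in electronic energy, raises the barrier, counted from the reactant at its lowest located minimum, by 4.8 kcal/mol. For the second setting, going from the gas phase to a conductor-like polarizable continuum model of acetonitrile at B3LYP-D3(BJ)/ma-def2-SVP (with p functions on hydrogen), both on the geometries optimised in a conductor-like polarizable continuum model of water, in electronic energy, raises the barrier, counted from the reactant at its lowest located minimum, by 5.3 kcal/mol. For the third, going from the gas phase to a conductor-like polarizable continuum model of water at B3LYP-D3(BJ)/ma-def2-SVP (with p functions on hydrogen), both on the geometries optimised in a conductor-like polarizable continuum model of water, in electronic energy, raises the barrier, counted from the reactant at its lowest located minimum, by 5.4 kcal/mol.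

Where does the step lead? It ends at `CC[C@:6]([O-:3])([CH2:7]c1ccccc1)[C:8](=[O:9])[O:1]C`, where C6 holds the anionic oxygen, the ethyl group and the benzyl group, and C8 belongs to the methyl ester group. The step shows a reaction energy that comes to -8.1 kcal/mol in electronic energy between the minima at the two ends of the path at B3LYP-D3(BJ)/ma-def2-SVP (with p functions on hydrogen) in a conductor-like polarizable continuum model of water. The path closes with a reaction energy that comes to -9.4 kcal/mol in electronic energy between the minima at the two ends of the path at ωB97M-V/def2-TZVP//B3LYP-D3(BJ)/ma-def2-SVP (with p functions on hydrogen) in a conductor-like polarizable continuum model of water.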